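Four paths, and I begin with what they share. Each starts from the same two molecules: the diene `O=[N+]([O-])/[CH:4]=[CH:1]/[CH:6]=[CH2:5]` and the alkene `CO/[CH:3]=[CH:7]/C#N`. I read the labels. The nitro group sits on C4, and C5 is the methylene end of the diene. In the alkene the methoxy group sits on C3 and the cyano group on C7. Each path joins the two ends of the diene to the two carbons of the alkene. Two bonds form in each. At each transition state the reacting atoms form a ring of six atoms. C6-C1 rises to a double bond. C5-C6 drops to a single bond, and C1-C4 and C3-C7 do the same.

Now the fork. C4 can pair with C7 or with C3. One choice is `O=[N+]([O-])/[CH:4]=[CH:1]/[CH:6]=[CH2:5].CO/[CH:3]=[CH:7]/C#N>>CO[C@H:3]1[CH2:5][CH:6]=[CH:1][C@H:4]([N+](=O)[O-])[C@@H:7]1C#N`. Here C5-C3 and C4-C7 form, and this pairing goes by the name ortho. The other choice is `O=[N+]([O-])/[CH:4]=[CH:1]/[CH:6]=[CH2:5].CO/[CH:3]=[CH:7]/C#N>>CO[C@@H:3]1[C@H:4]([N+](=O)[O-])[CH:1]=[CH:6][CH2:5][C@H:7]1C#N`. Here C5-C7 and C4-C3 form, and this pairing goes by the name meta. Each pairing comes in an endo and an exo form, each with its own product. Endo ortho gives `CO[C@H]1CC=C[C@H]([N+](=O)[O-])[C@@H]1C#N`, exo meta gives `CO[C@H]1[C@H](C#N)CC=C[C@H]1[N+](=O)[O-]`, exo ortho gives `CO[C@H]1CC=C[C@@H]([N+](=O)[O-])[C@@H]1C#N` and endo meta gives `CO[C@H]1[C@H](C#N)CC=C[C@@H]1[N+](=O)[O-]`.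

The bonds are settled and the names are settled. What is open? How far have the new bonds come at each transition state? How high is each barrier? What sets the four transition states apart?

I fix one convention for the progress of the bonds: the bond orders are of Wiberg's kind, in the IAO basis, at B3LYP-D3(BJ)/def2-SVP. I take the paths one at a time.

Endo ortho comes up now. The calculation has C5-C3 at 2.12 Å and C4-C7 at 2.22 Å at the transition state of the endo ortho path. There, the two forming bonds have made 41% of their change in bond order on average.

I move to exo meta. The optimised structure has C5-C7 at 2.11 Å and C4-C3 at 2.36 Å at the transition state of the exo meta path. There, the two forming bonds have made 37% of their change in bond order on average.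

Exo ortho is next. I find C5-C3 at 2.12 Å and C4-C7 at 2.24 Å at the transition state of the exo ortho path. There, the two forming bonds have made 40% of their change in bond order on average.

Endo meta remains. Its geometry shows C5-C7 at 2.04 Å and C4-C3 at 2.46 Å at the transition state of the endo meta path. There, the two forming bonds have made 38% of their change in bond order on average.

That gives me all four geometries. How high is each barrier? Energies are given in electronic energy at ωB97M-V/def2-TZVP//B3LYP-D3(BJ)/def2-SVP in the gas phase, unless something else is named, and a barrier is counted from the separated molecules. In rising order of the barrier in electronic energy above the separated molecules at ωB97M-V/def2-TZVP//B3LYP-D3(BJ)/def2-SVP in the gas phase: the exo meta path, 20.3 kcal/mol; the endo meta path, 22.5 kcal/mol; the exo ortho path, 26.3 kcal/mol, and the endo ortho path, 27.1 kcal/mol, about the same.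

I set the two meta paths side by side. The exo meta path is favoured over the endo meta path, of the paths computed. The barrier in electronic energy above the separated molecules at ωB97M-V/def2-TZVP//B3LYP-D3(BJ)/def2-SVP in the gas phase of the exo meta path lies 2.2 kcal/mol below that of the endo meta path.

Now the two exo paths. The barrier in electronic energy above the separated molecules at ωB97M-V/def2-TZVP//B3LYP-D3(BJ)/def2-SVP in the gas phase of the exo ortho path lies 6.0 kcal/mol above that of the exo meta path.

What about the products? In rising order of the reaction energy in electronic energy between the separate, relaxed molecules of the two sides at ωB97M-V/def2-TZVP//B3LYP-D3(BJ)/def2-SVP in the gas phase: the endo meta path, -40.8 kcal/mol, and the exo ortho path, -40.3 kcal/mol, and the exo meta path, -40.1 kcal/mol, about the same; the endo ortho path, -38.6 kcal/mol.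

Back to the transition states. Where does each one stand along its path? The transition state of the endo ortho path is central, and the transition state of the exo ortho path is central. The transition state of the exo meta path is early, and the transition state of the endo meta path is early.

How evenly do the two new bonds form? I take the ortho pair. A synchronicity of 0.91 at the transition state of the endo ortho path stands beside a synchronicity of 0.92 at the transition state of the exo ortho path. I take the meta pair. A synchronicity of 0.76 at the transition state of the exo meta path stands beside a synchronicity of 0.71 at the transition state of the endo meta path.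

At endo meta, which new bond has come further? At the transition state of the endo meta path, C4-C3 is less advanced than C5-C7.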